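Start with the ring of atoms in which the bonds change. The step, as drawn, is `Br[C:9]([CH:7]=[CH2:3])=[CH2:2].COC(=O)OC[CH:8]=[O:4]>>COC(=O)OC[C@@H:8]1[CH2:2][C:9](Br)=[CH:7][CH2:3][O:4]1`. At the saddle point, the reacting atoms C2, C9, C7, C3, O4 and C8 form a ring of six, and the transition state is exo.

As drawn, from left to right, this step is a hetero-Diels-Alder reaction of a diene with a heterodienophile.

What do you have on the left? `[CH2:3]=[CH:7][C:9](=[CH2:2])Br` carries bromine on C9, and its two end carbons are C2 and C3. `COC(=O)OC[CH:8]=[O:4]` offers the carbon-oxygen double bond C8-O4. What must change? Two bonds form, C2-C8 and C3-O4. C2-C9, C7-C3 and C8-O4 each drop to a single bond, and C9-C7 rises to a double bond. The drawn product is a six-membered ring that holds O4, with bromine on C9.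

Now to the calculation. The saddle point and the minima on both sides were optimised at B3LYP-D3(BJ)/def2-SVP, and every other level you meet today is a single point on those geometries. How high is the barrier at the geometry's own level? What is the reaction energy? And how far do these two numbers differ from level to level?

Take the first two questions now. What follows is electronic energy at B3LYP-D3(BJ)/def2-SVP in the gas phase, with each barrier counted from the separated molecules, wherever nothing else is named. For this step, the calculation finds a 16.8 kcal/mol barrier in electronic energy above the separated molecules at B3LYP-D3(BJ)/def2-SVP in the gas phase. Between the two sides of the reaction stands a reaction energy of -30.8 kcal/mol in electronic energy between the separate, relaxed molecules of the two sides at B3LYP-D3(BJ)/def2-SVP in the gas phase.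

Which level comes next? Take the one that shares the basis set of the optimisation, B3LYP/def2-SVP. There the step has a 25.0 kcal/mol barrier in electronic energy above the separated molecules at B3LYP/def2-SVP//B3LYP-D3(BJ)/def2-SVP in the gas phase. For the two sides you read a reaction energy of -23.9 kcal/mol in electronic energy between the separate, relaxed molecules of the two sides at B3LYP/def2-SVP//B3LYP-D3(BJ)/def2-SVP in the gas phase. What is the shift? In electronic energy in the gas phase, the change from B3LYP-D3(BJ)/def2-SVP to B3LYP/def2-SVP//B3LYP-D3(BJ)/def2-SVP raises the barrier, counted from the separated molecules, by 8.2 kcal/mol.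

Now change the basis set and go to B3LYP-D3(BJ)/def2-TZVP. This single point yields a 21.8 kcal/mol barrier in electronic energy above the separated molecules at B3LYP-D3(BJ)/def2-TZVP//B3LYP-D3(BJ)/def2-SVP in the gas phase. Beside it you write a reaction energy of -23.1 kcal/mol in electronic energy between the separate, relaxed molecules of the two sides at B3LYP-D3(BJ)/def2-TZVP//B3LYP-D3(BJ)/def2-SVP in the gas phase. And the shift? In electronic energy in the gas phase, the change from B3LYP-D3(BJ)/def2-SVP to B3LYP-D3(BJ)/def2-TZVP//B3LYP-D3(BJ)/def2-SVP raises the barrier, counted from the separated molecules, by 5.0 kcal/mol.

Stay with that basis set and turn to PBE0-D3(BJ)/def2-TZVP. Here the step has an 18.8 kcal/mol barrier in electronic energy above the separated molecules at PBE0-D3(BJ)/def2-TZVP//B3LYP-D3(BJ)/def2-SVP in the gas phase. The two sides are separated by a reaction energy of -33.1 kcal/mol in electronic energy between the separate, relaxed molecules of the two sides at PBE0-D3(BJ)/def2-TZVP//B3LYP-D3(BJ)/def2-SVP in the gas phase. What is the shift this time? In electronic energy in the gas phase, the change from B3LYP-D3(BJ)/def2-SVP to PBE0-D3(BJ)/def2-TZVP//B3LYP-D3(BJ)/def2-SVP raises the barrier, counted from the separated molecules, by 2.0 kcal/mol.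

Finally, take ωB97M-V/def2-TZVP, on those same geometries. The step now shows a 23.7 kcal/mol barrier in electronic energy above the separated molecules at ωB97M-V/def2-TZVP//B3LYP-D3(BJ)/def2-SVP in the gas phase. For the two sides, you get a reaction energy of -29.7 kcal/mol in electronic energy between the separate, relaxed molecules of the two sides at ωB97M-V/def2-TZVP//B3LYP-D3(BJ)/def2-SVP in the gas phase. And the shift for this last single point? In electronic energy in the gas phase, the change from B3LYP-D3(BJ)/def2-SVP to ωB97M-V/def2-TZVP//B3LYP-D3(BJ)/def2-SVP raises the barrier, counted from the separated molecules, by 6.9 kcal/mol.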